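`Br[c:9]1[cH:4][cH:5]o[cH:7]1.C[C:1]([N+](=O)[O-])=[CH2:8]`

Swap one group on C1 of the alkene partner, formyl for nitro: what happens to the two bonds that form, and to the barrier?

Begin with the drawing, as you would at the board. Here is the nitro member, with labels on the reacting atoms: `Br[c:9]1[cH:4][cH:5]o[cH:7]1.C[C:1]([N+](=O)[O-])=[CH2:8]>>C[C@@:1]1([N+](=O)[O-])[C@@H:7]2O[C@@H:5]([CH:4]=[C:9]2Br)[CH2:8]1`. The five-membered ring `Br[c:9]1[cH:4][cH:5]o[cH:7]1` carries bromine on C9, and it is the same in both members. Its partner is `[CH2:8]=[C:1](C)[N+](=O)[O-]` in the nitro member and `[CH2:8]=[C:1](C)C=O` in the formyl member. The products are `C[C@:1]1([N+](=O)[O-])[CH2:8][C@@H:5]2[CH:4]=[C:9](Br)[C@H:7]1O2` and `C[C@:1]1(C=O)[CH2:8][C@@H:5]2[CH:4]=[C:9](Br)[C@H:7]1O2`. Two bonds form, C5-C8 and C7-C1, and C5 and C7 are the two ring carbons joined to oxygen. At the transition state the reacting atoms form a ring of six atoms, and the shape is exo in both members.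

Where does the change sit? The group stands on C1, and C1 is an atom that gains a bond. C8 is its neighbour, and C8 gains a bond as well. What does that leave open? How high is the barrier in each member? Does the bond at C1 change, the bond at C8, or both?

Take the energy question now. You need one convention: what follows is electronic energy at ωB97M-V/def2-TZVP on geometries from B3LYP-D3(BJ)/def2-SVP in the gas phase wherever nothing else is named, with each barrier counted from the separated molecules. From the formyl member to the nitro member the barrier in electronic energy above the separated molecules at ωB97M-V/def2-TZVP//B3LYP-D3(BJ)/def2-SVP in the gas phase goes down by 2.4 kcal/mol, from 21.4 kcal/mol to 19.0 kcal/mol.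

Now open up each transition state and ask what you see there. One more convention, for charges and for any talk of how far a bond has come: the charges are IAO charges and the bond orders are of Wiberg's kind, in the IAO basis, at B3LYP-D3(BJ)/def2-SVP. Which bond do you ask about at the start? Take C7-C1, the bond at the atom that bears the group. How long is it? C7-C1 at the transition state of the nitro member, 2.36 Å, is shorter than that bond at the transition state of the formyl member, 2.54 Å. And what of C5-C8, the bond at the neighbouring atom? C5-C8 at the transition state of the nitro member, 1.96 Å, is longer than that bond at the transition state of the formyl member, 1.89 Å.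

Read each member on its own. Which of its two new bonds has come further? C5-C8 is further along than C7-C1 at the transition state of the nitro member. In the same way, at the transition state of the formyl member, C7-C1 is less advanced than C5-C8. And where on the path do these structures stand? The transition state is central in both members.

Now the charges, atom by atom. The charge on C1 at the transition state of the nitro member, 0.02 e, is more positive than that at the transition state of the formyl member, -0.06 e. On the ring side of the new bonds, the two members are about the same in the charge on C5 and the charge on C7, all at the transition state.

Where does each reaction end, once both bonds are made? The reaction energy in electronic energy between the separate, relaxed molecules of the two sides at ωB97M-V/def2-TZVP//B3LYP-D3(BJ)/def2-SVP in the gas phase for the nitro member, -17.3 kcal/mol, is lower than that for the formyl member, -12.9 kcal/mol.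

Does the C5-C8 distance at the transition state go along with the barrier here?

In this pair the lower barrier in electronic energy above the separated molecules at ωB97M-V/def2-TZVP//B3LYP-D3(BJ)/def2-SVP in the gas phase goes with the longer C5-C8 distance at the transition state.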